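Both paths start from the same molecule and break the same bond, and that shared ground is worth reading off the drawing. The starting material is `C[Si](C)(C)O[C@@H:9]1[CH:5]=[CH:4][C:1]1=O`, a four-membered ring of C1, C4, C5 and C9. C1 carries the ring carbonyl, C4 and C5 share the ring double bond, and C9 carries an oxygen capped by a silicon with three methyl groups. Heat-free or heated, the drawing needs one molecule only, and there is no partner to bring along.

The change is `C[Si](C)(C)O[C@@H:9]1[CH:5]=[CH:4][C:1]1=O>>C[Si](C)(C)O/[CH:9]=[CH:5]/[CH:4]=[C:1]=O`. C1-C9 breaks and the ring opens to a chain of four carbons, running C9, C5, C4, C1. C5-C9 rises to a double bond, C1-C4 rises to a double bond, and C4-C5 drops to a single bond. C1 ends up as the middle carbon of a ketene, with its oxygen at the end of the chain.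

The fork lies at the new double bond between C5 and C9. The silyl ether oxygen on C9 and the ketene chain on C5 can end up on opposite sides of it, giving the E-alkene `C[Si](C)(C)O/C=C/C=C=O`. They can also end up on the same side, giving the Z-alkene `C[Si](C)(C)O/C=C\C=C=O`. The atoms and bonds are identical for both products, and each path goes by the name of its alkene.

A chemist planning to use this ring opening has a few plain questions. How far along is each path at its transition state? How high is each barrier, counted from the one shared reactant? Does anything at the breaking bond tell the two transition states apart? And where does each product lie against the starting ring?

Take the transition states to begin with. The charges are IAO charges and the bond orders are of Wiberg's kind, in the IAO basis, at B3LYP-D3(BJ)/def2-SVP. Following each path up to its saddle point, the calculation places both at the same stage: the transition state is central in both paths.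

Now for the heights. Barriers are counted from the reactant at its lowest located minimum; unless something else is named they are given in electronic energy, in the gas phase, at ωB97M-V/def2-TZVP//B3LYP-D3(BJ)/def2-SVP. Going from the E-alkene path to the Z-alkene path raises the barrier in electronic energy above the reactant at its lowest located minimum at ωB97M-V/def2-TZVP//B3LYP-D3(BJ)/def2-SVP in the gas phase by 12.7 kcal/mol, from 25.1 kcal/mol to 37.8 kcal/mol. On those barriers, the E-alkene path is favoured over the Z-alkene path, of the paths computed.

What sets the two transition states apart at the bond that is breaking? The place to look is C1-C9 and the two carbons at its ends. The two paths are about the same in the C1-C9 distance, the charge on C1 and the charge on C9, all at the transition state.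

The products are the next thing to compare, each set against the starting ring. For the two open chains, the reaction energy in electronic energy between the reactant and the product, each at its lowest located minimum at ωB97M-V/def2-TZVP//B3LYP-D3(BJ)/def2-SVP in the gas phase on the Z-alkene path, -7.2 kcal/mol, is lower than that on the E-alkene path, -3.2 kcal/mol.

One more pair of barriers belongs here, from the method that built the structures. The barrier in electronic energy above the reactant at its lowest located minimum at B3LYP-D3(BJ)/def2-SVP in the gas phase on the E-alkene path, 21.5 kcal/mol, is lower than that on the Z-alkene path, 34.1 kcal/mol.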